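Let us take this slowly and begin with what is drawn: `COC(=O)[N:5]=[N+:3]=[N-:1].c1cc(C[C:6]#[CH:9])co1>>COC(=O)[n:5]1[n:3][n:1][c:6](Cc2ccoc2)[cH:9]1`. On the azide, N5 carries the ester group, N1 is the bare end of the chain, and N3 stands between them. On the alkyne, C9 carries its one hydrogen, and C6 carries a methylene group that leads on to the furan ring. Two bonds must form, N5-C9 and N1-C6, and a ring closes.

The step drawn here, read from left to right, is a 1,3-dipolar cycloaddition of an azide to an alkyne.

What can we reason from the drawing alone? The forecaster reasoned that the ester group on N5 would leave the azide electron-poor. It thought the furan behind the methylene group would act as a plain alkyl substituent on the alkyne. It reasoned that this pairing should bring the barrier down from that of a plain alkyl azide with a plain alkyne. The forecaster thought both linear partners would still need substantial bending. The forecaster expected a strongly negative reaction energy from trading two pi bonds for two sigma bonds.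

Now we need a height, so we fix our terms: unless something else is named, an energy here is an electronic energy at ωB97M-V/def2-TZVP on geometries from B3LYP-D3(BJ)/def2-SVP in the gas phase and a barrier is counted from the separated molecules. For the saddle point, the calculation finds a barrier of 20.1 kcal/mol at ωB97M-V/def2-TZVP//B3LYP-D3(BJ)/def2-SVP in the gas phase, in electronic energy, above the separated molecules. The blind forecast of 24.0 kcal/mol for the barrier in electronic energy above the separated molecules at ωB97M-V/def2-TZVP//B3LYP-D3(BJ)/def2-SVP in the gas phase proved 3.9 kcal/mol too high.

That is the bare electronic energy, and we can go through the other kinds one at a time. Zero-point energy is the vibrational energy that a molecule keeps even at absolute zero. With that term included we reach a barrier of 20.6 kcal/mol at ωB97M-V/def2-TZVP//B3LYP-D3(BJ)/def2-SVP in the gas phase, in electronic energy with zero-point energy, above the separated molecules. Next on the board comes a barrier of 20.4 kcal/mol at ωB97M-V/def2-TZVP//B3LYP-D3(BJ)/def2-SVP in the gas phase, in enthalpy, above the separated molecules. Free energy opens with a barrier of 32.2 kcal/mol at ωB97M-V/def2-TZVP//B3LYP-D3(BJ)/def2-SVP in the gas phase, in free energy (harmonic, 1 atm), above the separated molecules. A different treatment of the low modes gives a barrier of 33.7 kcal/mol at ωB97M-V/def2-TZVP//B3LYP-D3(BJ)/def2-SVP in the gas phase, in free energy (low modes after Grimme, 1 atm), above the separated molecules. The standard state is the last choice we vary, and the harmonic treatment then gives a barrier of 30.3 kcal/mol at ωB97M-V/def2-TZVP//B3LYP-D3(BJ)/def2-SVP in the gas phase, in free energy (harmonic, 1 M), above the separated molecules. With the other treatment of the low modes we have a barrier of 31.8 kcal/mol at ωB97M-V/def2-TZVP//B3LYP-D3(BJ)/def2-SVP in the gas phase, in free energy (low modes after Grimme, 1 M), above the separated molecules.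

We turn now to the method of calculation and keep the structures as they are. Level after level on the same structures (the saddle point and the minima on both sides, from B3LYP-D3(BJ)/def2-SVP), the barrier in electronic energy above the separated molecules in the gas phase reads 13.3 kcal/mol at B3LYP-D3(BJ)/def2-SVP, 17.1 kcal/mol at B3LYP/6-31G(d), 12.0 kcal/mol at B3LYP-D3(BJ)/6-31G(d), 16.8 kcal/mol at PBE0-D3(BJ)/def2-TZVP and 20.1 kcal/mol at ωB97M-V/def2-TZVP. Three comparisons with the level of the geometries go on the board. In electronic energy in the gas phase, the change from B3LYP-D3(BJ)/def2-SVP to B3LYP/6-31G(d)//B3LYP-D3(BJ)/def2-SVP raises the barrier, counted from the separated molecules, by 3.8 kcal/mol. Beside it, in electronic energy in the gas phase, the change from B3LYP-D3(BJ)/def2-SVP to B3LYP-D3(BJ)/6-31G(d)//B3LYP-D3(BJ)/def2-SVP lowers the barrier, counted from the separated molecules, by 1.3 kcal/mol. And in the same way, in electronic energy in the gas phase, the change from B3LYP-D3(BJ)/def2-SVP to PBE0-D3(BJ)/def2-TZVP//B3LYP-D3(BJ)/def2-SVP raises the barrier, counted from the separated molecules, by 3.5 kcal/mol.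

Where does the step lead? It ends at `COC(=O)[n:5]1[cH:9][c:6](Cc2ccoc2)[n:1][n:3]1`, with N5-C9 and N1-C6 in place. The path delivers a reaction energy of -61.4 kcal/mol at ωB97M-V/def2-TZVP//B3LYP-D3(BJ)/def2-SVP in the gas phase, in electronic energy, between the minima at the two ends of the path. We also note a reaction energy of -59.7 kcal/mol at B3LYP-D3(BJ)/def2-SVP in the gas phase, in electronic energy, between the minima at the two ends of the path. We write down a reaction energy of -68.5 kcal/mol at ωB97M-V/def2-TZVP//B3LYP-D3(BJ)/def2-SVP in the gas phase, in electronic energy, between the separate, relaxed molecules of the two sides. The blind forecast of -58.0 kcal/mol for the reaction energy in electronic energy between the separate, relaxed molecules of the two sides at ωB97M-V/def2-TZVP//B3LYP-D3(BJ)/def2-SVP in the gas phase proved 10.5 kcal/mol too high.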